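Take the bonds that have to be made and broken, and read their labels off the reaction: `CC[C@H]1[C@H](C=O)[C@@:5]2(C)[N:2]=[CH:3][C@@H:6]1[N:8]=[N:7]2>>CC[C@H]1[C@H](C=O)[C:5](C)=[N:2][CH:3]=[CH:6]1.[N:8]#[N:7]`. The step drawn here, read from left to right, is a retro-Diels-Alder loss of dinitrogen from the bicyclic adduct of an azine and an alkene. What is the molecule on the left? It is a bicycle with two bridgeheads, C5 and C6, joined by three bridges of two atoms each. One bridge is N2 and C3, double-bonded to each other; another is N7 and N8, also double-bonded; the third is a pair of saturated ring carbons, the one next to C5 with a formyl group, the one next to C6 with an ethyl group. And what sits on the reacting carbons? C5 carries a methyl group, while C6 and C3 carry one hydrogen each. Which bonds go? Two bonds break, C5-N7 and N8-C6, and none forms between atoms that were apart. What comes out? N7 and N8 leave as dinitrogen, with N7-N8 now a triple bond. You are left with a six-membered ring, in which C5-N2 rises to a double bond, C6-C3 rises to a double bond, and C3-N2 drops to a single bond. Both barriers are electronic energies in the gas phase, counted from the reactant at its lowest located minimum, on geometries from B3LYP-D3(BJ)/def2-SVP. 7.6 kcal/mol at B3LYP-D3(BJ)/def2-SVP, 6.4 kcal/mol at B3LYP-D3(BJ)/def2-TZVP: this step's barrier moves by -1.2 kcal/mol between the two. For that change the class's median is -1.3 kcal/mol over 376 steps computed alike; eight of ten lie between -1.5 kcal/mol and -1.1 kcal/mol; this step lies inside that span. What carries over to a next step computed alike is the barrier at B3LYP-D3(BJ)/def2-SVP plus the class's median, with an allowance of 0.2 kcal/mol, as an estimate of the barrier at B3LYP-D3(BJ)/def2-TZVP: it held in eight of ten or more of these steps. With nothing added this step's barriers at B3LYP-D3(BJ)/def2-SVP and at B3LYP-D3(BJ)/def2-TZVP lie 1.2 kcal/mol apart; the sum with the median, 6.3 kcal/mol, is 0.1 kcal/mol off, within the allowance. This step belongs to the 376 steps counted.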